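The drawing comes first, before anything is claimed. The trifluoromethyl reaction is `FC(F)(F)[C:3]([CH:8]=[CH2:5])=[CH2:4].Fc1cccc(C[CH:2]=[O:6])c1>>Fc1cccc(C[C@H:2]2[CH2:4][C:3](C(F)(F)F)=[CH:8][CH2:5][O:6]2)c1`. The diene `[CH2:5]=[CH:8][C:3](=[CH2:4])C(F)(F)F` carries its trifluoromethyl group on C3, and the aldehyde `[O:6]=[CH:2]Cc1cccc(F)c1` brings the carbonyl carbon C2 and the oxygen O6, with a methylene bearing a fluorinated phenyl ring on C2. The other member swaps that one group: its diene `[CH2:5]=[CH:8][C:3](=[CH2:4])F` has a fluorine on C3, and the aldehyde stays as it is. The varied group stands on neither of the atoms that gain a new bond. C3 is joined to C4 and to C8, and C4 is the diene end that bonds to C2, while C5, at the other end, bonds to O6. Two bonds form, C4-C2 and C5-O6, and the reacting atoms make a ring of six atoms at an endo transition state.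

What should that one change do? The forecaster reasoned that fluorine on C3 would donate through its lone pairs and enrich C4. It reasoned that the trifluoromethyl group would deplete C4 and weaken the attack on the carbonyl carbon. It concluded that the fluoro member would have the lower barrier, and it guessed a figure for the gap.

Here the level is ωB97M-V/def2-TZVP//B3LYP-D3(BJ)/def2-SVP in the gas phase, energies are told in electronic energy and a barrier is measured from the separated molecules, save where something else is named. The blind forecast that the fluoro member would have the lower barrier holds: the barrier in electronic energy above the separated molecules at ωB97M-V/def2-TZVP//B3LYP-D3(BJ)/def2-SVP in the gas phase for the fluoro member, 22.4 kcal/mol, is lower than that for the trifluoromethyl member, 23.7 kcal/mol. On the size of the difference, the blind forecast of 3.5 kcal/mol for the gap by which the fluoro member would lie below the other, both barriers taken in electronic energy above the separated molecules at ωB97M-V/def2-TZVP//B3LYP-D3(BJ)/def2-SVP in the gas phase, came out 2.2 kcal/mol too large. In the calculation, the barrier in electronic energy above the separated molecules at ωB97M-V/def2-TZVP//B3LYP-D3(BJ)/def2-SVP in the gas phase of the trifluoromethyl member lies 1.3 kcal/mol above that of the fluoro member. Does that hang on the level? Computed once more, the barrier in electronic energy above the separated molecules at B3LYP-D3(BJ)/def2-SVP in the gas phase for the fluoro member, 16.3 kcal/mol, and that for the trifluoromethyl member, 16.6 kcal/mol, are about the same.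

What has to be known next is the shape of each saddle point. The varied group stands next to C4. The question then falls on C4-C2: how long is it in each member? In the optimised structures, C4-C2 at the transition state of the trifluoromethyl member, 2.10 Å, is longer than that bond at the transition state of the fluoro member, 2.05 Å. And C5-O6, at the other end of the diene? Here the calculation finds that C5-O6 at the transition state of the fluoro member, 2.02 Å, is longer than that bond at the transition state of the trifluoromethyl member, 1.98 Å. Where does each saddle point sit along the path? Computed, the transition state is central in both members. And where does the step end? The calculation has it that the reaction energy in electronic energy between the separate, relaxed molecules of the two sides at ωB97M-V/def2-TZVP//B3LYP-D3(BJ)/def2-SVP in the gas phase for the trifluoromethyl member, -32.1 kcal/mol, is lower than that for the fluoro member, -28.6 kcal/mol.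

Now the atoms. Charges are IAO charges and bond orders are Wiberg bond orders in the IAO basis, at B3LYP-D3(BJ)/def2-SVP. At the oxygen, the charge on O6 at the transition state of the trifluoromethyl member, -0.42 e, is more positive than that at the transition state of the fluoro member, -0.45 e. Of the carbons, the two members are about the same in the charge on C5 and the charge on C2, all at the transition state. That leaves C4, the atom beside the varied position, where the charge on C4 at the transition state of the fluoro member, -0.34 e, is more negative than that at the transition state of the trifluoromethyl member, -0.29 e. Does the charge on C4 go along with the barrier here?

In this pair the lower barrier in electronic energy above the separated molecules at ωB97M-V/def2-TZVP//B3LYP-D3(BJ)/def2-SVP in the gas phase goes with the more negative charge on C4 at the transition state.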